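Pyrone plus alkyne, notes for later me. Groups around the reacting atoms in `O=c1o[cH:9][c:7](C(F)(F)F)[cH:2][cH:4]1.O=[N+]([O-])c1ccc([C:3]#[CH:1])cc1>>O=C1O[C@H:9]2[C:7](C(F)(F)F)=[CH:2][C@@H:4]1[CH:1]=[C:3]2c1ccc([N+](=O)[O-])cc1`: C9 is bonded to the ring oxygen, C7 next to it carries the trifluoromethyl group, C4 is bonded to the ring carbonyl carbon, and C2 lies between C7 and C4. On the alkyne, C3 carries the para-nitrophenyl group and C1 carries a hydrogen. C4-C1 and C9-C3 form, C1-C3 drops from a triple to a double bond, C2-C4 and C7-C9 drop to single bonds, and C2-C7 rises to a double bond. The ring carbonyl and its oxygen stay in the product as a bridge.

As drawn, from left to right, this step is a Diels-Alder reaction of a 2-pyrone with an alkyne.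

The forecaster reasoned that the trifluoromethyl group and the nitrophenyl group would leave both partners electron-poor; it concluded that the barrier should exceed that of a well-matched pair. It also reasoned that bending a linear triple bond would cost energy and that the pyrone would have to give up some stabilisation. For the reaction energy, the forecaster reasoned that two sigma bonds replacing two pi bonds should release energy; it also argued that the lost pyrone stabilisation and the bicyclic lactone bridge would temper that release.

What follows is electronic energy at ωB97M-V/def2-TZVP on geometries from B3LYP-D3(BJ)/def2-SVP in the gas phase wherever nothing else is named, with each barrier counted from the separated molecules. The calculation arrives at a barrier in electronic energy above the separated molecules at ωB97M-V/def2-TZVP//B3LYP-D3(BJ)/def2-SVP in the gas phase that comes to 22.6 kcal/mol. The blind forecast of 30.0 kcal/mol for the barrier in electronic energy above the separated molecules at ωB97M-V/def2-TZVP//B3LYP-D3(BJ)/def2-SVP in the gas phase came out 7.4 kcal/mol too high.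

Now up the ladder of energy kinds. The first rung is a barrier in electronic energy with zero-point energy above the separated molecules at ωB97M-V/def2-TZVP//B3LYP-D3(BJ)/def2-SVP in the gas phase that comes to 23.2 kcal/mol. The next rung adds thermal motion and pressure-volume work to the climb. This second rung is a barrier in enthalpy above the separated molecules at ωB97M-V/def2-TZVP//B3LYP-D3(BJ)/def2-SVP in the gas phase that comes to 22.9 kcal/mol. Next comes a barrier in free energy (harmonic, 1 atm) above the separated molecules at ωB97M-V/def2-TZVP//B3LYP-D3(BJ)/def2-SVP in the gas phase that comes to 35.9 kcal/mol. A change of standard state gives a barrier in free energy (harmonic, 1 M) above the separated molecules at ωB97M-V/def2-TZVP//B3LYP-D3(BJ)/def2-SVP in the gas phase that comes to 34.0 kcal/mol. A different treatment of the low modes gives a barrier in free energy (low modes after Grimme, 1 atm) above the separated molecules at ωB97M-V/def2-TZVP//B3LYP-D3(BJ)/def2-SVP in the gas phase that comes to 37.4 kcal/mol. Both changes in place, the step has a barrier in free energy (low modes after Grimme, 1 M) above the separated molecules at ωB97M-V/def2-TZVP//B3LYP-D3(BJ)/def2-SVP in the gas phase that comes to 35.5 kcal/mol.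

So far every barrier starts from the separated molecules. The two partners also form a complex at the reactant end of the path, and that minimum is a second zero. Counted from there, the step has a barrier in electronic energy above the complex of the two partners at ωB97M-V/def2-TZVP//B3LYP-D3(BJ)/def2-SVP in the gas phase that comes to 30.3 kcal/mol. The same zero also carries a barrier in free energy (low modes after Grimme, 1 M) above the complex of the two partners at ωB97M-V/def2-TZVP//B3LYP-D3(BJ)/def2-SVP in the gas phase that comes to 31.3 kcal/mol. The geometry level has its own gap between the two zeros. Counted from the complex of the two partners the barrier in electronic energy at B3LYP-D3(BJ)/def2-SVP in the gas phase is 10.8 kcal/mol higher than counted from the separated molecules. Keep basis-set superposition in mind: with a double-zeta basis, partners that sit close use each other's basis functions, so the complex and the saddle point both come out a few kcal/mol too low relative to the separated molecules.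

Last question: where does the step lead? The path has a reaction energy in electronic energy between the minima at the two ends of the path at ωB97M-V/def2-TZVP//B3LYP-D3(BJ)/def2-SVP in the gas phase that comes to -32.3 kcal/mol. The geometry level gives a reaction energy in electronic energy between the minima at the two ends of the path at B3LYP-D3(BJ)/def2-SVP in the gas phase that comes to -27.9 kcal/mol. The two sides show a reaction energy in electronic energy between the separate, relaxed molecules of the two sides at ωB97M-V/def2-TZVP//B3LYP-D3(BJ)/def2-SVP in the gas phase that comes to -40.0 kcal/mol. The blind forecast of -14.0 kcal/mol for the reaction energy in electronic energy between the separate, relaxed molecules of the two sides at ωB97M-V/def2-TZVP//B3LYP-D3(BJ)/def2-SVP in the gas phase came out 26.0 kcal/mol too high.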